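On seeing the two structures, the forecaster thought of an ene reaction with a carbonyl group as the hydrogen-accepting partner. The reaction is `C[C:7](O)=[O:4].CC[C:6](=[CH2:9])[CH3:5]>>CC[C:6]([CH2:9][C:7](C)(O)[OH:4])=[CH2:5]`. As to names, partner A is `[CH2:9]=[C:6]([CH3:5])CC`, which bears H5, C5, C6 and C9, and partner B is `C[C:7](=[O:4])O`, which bears O4 and C7.

What must happen can be read off the drawing. C7-C9 forms and O4-H5 forms, while C5-H5 breaks. C9-C6 drops to a single bond, C6-C5 rises to a double bond, and C7-O4 drops to a single bond. The product `[CH2:5]=[C:6](CC)[CH2:9][C:7](C)(O)[OH:4]` carries two hydroxyl groups on C7. The reacting atoms H5, C5, C6, C9, C7 and O4 can close a ring of six.

How high would the barrier be? The forecaster reasoned that the carbonyl carbon would be a poor acceptor, since its methyl and hydroxyl groups should push electron density toward it. It reasoned further that the hydroxyl lone pair should stabilise the carbonyl group. The methylene end of the alkene was thought to be the right end for the attack, yet the forecaster judged that neither partner would be activated. A barrier above that of ene reactions with activated partners was therefore expected.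

Where along the path would the saddle point lie? The forecaster argued that turning a stabilised carbonyl group into a carbon with two hydroxyl groups should cost energy. A reaction of that kind should, in the forecaster's view, have a transition state shifted toward the product. From this the forecaster inferred that the carbon-hydrogen bond would be clearly stretched. The new carbon-carbon bond was expected to be shorter than in an ene reaction whose saddle point comes early.

Now the calculation, beginning with the course of the path: the path runs in one stage. The saddle point has a single imaginary frequency of 1541i cm-1, and within that motion O4-H5 makes up 51% of the stretching of the three forming and breaking bonds in the imaginary mode, while C5-H5 makes up 48% of the stretching of the three forming and breaking bonds in the imaginary mode.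

How long is the new carbon-carbon bond there? The optimised structure has a C7-C9 distance of 2.04 Å at the transition state, to be set beside a C7-C9 distance of 1.56 Å at the product end of the path. On this length, the blind forecast of 2.02 Å for C7-C9 at the transition state came out 0.02 Å too short, which counts as a hit.

The bond that gives up the hydrogen comes next. The geometry shows a C5-H5 distance of 1.10 Å at the reactant end of the path and a C5-H5 distance of 1.38 Å at the transition state. The forecast of 1.38 Å for C5-H5 came out exactly right, which counts as a hit. On the receiving side the hydrogen stands at an O4-H5 distance of 1.24 Å.

What does the climb cost? A convention is needed for that: unless something else is named, an energy here is an electronic energy at ωB97M-V/def2-TZVP on geometries from B3LYP-D3(BJ)/def2-SVP in the gas phase, and a barrier is counted from the separated molecules. With two other functionals for orientation, the computed values are a barrier in electronic energy above the separated molecules at B3LYP-D3(BJ)/def2-SVP in the gas phase that comes to 36.1 kcal/mol and a barrier in electronic energy above the separated molecules at M06-2X/def2-TZVP//B3LYP-D3(BJ)/def2-SVP in the gas phase that comes to 40.7 kcal/mol. The reference treatment yields a barrier in electronic energy above the separated molecules at ωB97M-V/def2-TZVP//B3LYP-D3(BJ)/def2-SVP in the gas phase that comes to 42.3 kcal/mol. For the height of the climb, the blind forecast of 42.0 kcal/mol for the barrier in electronic energy above the separated molecules at ωB97M-V/def2-TZVP//B3LYP-D3(BJ)/def2-SVP in the gas phase came out 0.3 kcal/mol too low, which counts as a hit.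

How is that cost divided between the two molecules? In the splitting of the energy, the 43.2 kcal/mol of electronic energy to distort partner A, the 23.9 kcal/mol of electronic energy to distort partner B and the electronic interaction energy of -31.0 kcal/mol between them add up to the barrier of 36.1 kcal/mol in electronic energy above the separated molecules at B3LYP-D3(BJ)/def2-SVP in the gas phase.

How far have the bonds come at the saddle point? A word on the measures: the bond orders are of Wiberg's kind, in the IAO basis and the charges are IAO charges, at B3LYP-D3(BJ)/def2-SVP. By these measures C7-C9 has made 51% of its change in bond order at the transition state, O4-H5 has made 51% of its change in bond order and C5-H5 has made 57% of its change in bond order. Over the set, the three forming and breaking bonds have made 53% of their change in bond order on average, and the analysis assigns a synchronicity of 0.97 at the transition state. Regarding the place of the saddle point on the path, the blind forecast that the transition state would be late does not hold: this is a central transition state.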